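The question: for the step `N#Cc1ccc([N:9]=[N+:7]=[N-:5])cc1.C[CH:1]=[CH2:8]>>C[C@H:1]1[N:5]=[N:7][N:9](c2ccc(C#N)cc2)[CH2:8]1`, how high is the barrier, how long are the two new bonds at the transition state, and where on the path does that transition state stand?

The forecaster reasoned that the cyano group on the aromatic ring would pull electron density out of the azide. It reasoned that the azide should then act as the electron-poor side of the pair and the alkene as the electron-rich side.

As drawn, from left to right, this step is a 1,3-dipolar cycloaddition of an azide to an alkene. Partner A is `N#Cc1ccc([N:9]=[N+:7]=[N-:5])cc1`, which bears N5, N7 and N9, and partner B is `[CH2:8]=[CH:1]C`, which bears C1 and C8. In the drawn structures, N9 bears the aromatic ring and N5 is the terminal nitrogen. C1 bears the methyl group and C8 is the methylene end. The new bonds N9-C8 and N5-C1 form and close a ring of five atoms: N5, N7, N9, C8 and C1. In the product, C8-C1 drops to a single bond, and N9-N7 drops to a single bond.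

The forecaster judged the alkene to be only mildly electron rich, and it reasoned that this should decide the height of the barrier above the complex of the two molecules. The forecaster expected the two new bonds to form unequally. The forecaster mistakenly reasoned that N9 would carry the larger acceptor character, which in an azide belongs to the terminal nitrogen, and it reasoned that C8 would be the more exposed and more nucleophilic end of the alkene. It expected N9-C8 to be the shorter bond at the transition state. N5-C1 was expected to stay the longer bond, since on that mistaken premise the terminal nitrogen would be the weaker acceptor, and since the methyl group would stand in its way at C1. Both distances were expected to remain clear of the final ring lengths, yet the forecaster judged a bonding interaction to be established. The forecaster concluded that the transition state should stand in the middle of the path.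

In the calculation, the level is ωB97M-V/def2-TZVP//B3LYP-D3(BJ)/def2-SVP in the gas phase, the energies are given in electronic energy and a barrier is counted from the complex of the two partners, unless something else is named. What does the path look like? The path has a single stage.

What does it cost to bring the two molecules into the shape of the saddle point? The electronic distortion energy of partner B at B3LYP-D3(BJ)/def2-SVP in the gas phase, 6.4 kcal/mol, is smaller than that of partner A, 22.0 kcal/mol. Once distorted, the pair meets with an electronic interaction energy of -15.3 kcal/mol between the two distorted partners at the transition state at B3LYP-D3(BJ)/def2-SVP in the gas phase.

Which pair of frontier orbitals stands closest in energy? The gap from the HOMO of partner B to the LUMO of partner A at B3LYP-D3(BJ)/def2-SVP, 4.9 eV, is smaller than the gap from the HOMO of partner A to the LUMO of partner B at B3LYP-D3(BJ)/def2-SVP, 7.3 eV. The charges are IAO charges and the bond orders are of Wiberg's kind, in the IAO basis, at B3LYP-D3(BJ)/def2-SVP. The flow of charge at the saddle point runs between the same two molecules: partner B has given up 0.12 e of charge at the transition state, and partner A has taken up 0.12 e of charge at the transition state.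

Over the whole step, the calculation arrives at a reaction energy that comes to -28.7 kcal/mol between the minima at the two ends of the path, in electronic energy at ωB97M-V/def2-TZVP//B3LYP-D3(BJ)/def2-SVP in the gas phase.

How high is the climb from the complex? One set of structures, the saddle point and the minima on both sides as optimised at B3LYP-D3(BJ)/def2-SVP, gives a barrier in electronic energy above the complex of the two partners in the gas phase of 18.3 kcal/mol at B3LYP-D3(BJ)/def2-SVP, 20.6 kcal/mol at B3LYP-D3(BJ)/def2-TZVP, 23.7 kcal/mol at M06-2X/6-311+G(d,p), 17.8 kcal/mol at PBE0-D3(BJ)/def2-SVP and 23.6 kcal/mol at ωB97M-V/def2-TZVP. The blind forecast of 19.0 kcal/mol for the barrier in electronic energy above the complex of the two partners at ωB97M-V/def2-TZVP//B3LYP-D3(BJ)/def2-SVP in the gas phase was 4.6 kcal/mol too low.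

Next come the two ring bonds. The optimised saddle point has N9-C8 measuring 2.19 Å at the transition state. The forecast of 2.10 Å for N9-C8 was 0.09 Å too short, which counts as a hit. The other ring bond appears as N5-C1 measuring 2.12 Å. The forecast of 2.35 Å for N5-C1 was 0.23 Å too long. The expectation that N9-C8 would be the shorter bond at the transition state does not hold. In the finished ring, the structure has N9-C8 measuring 1.46 Å at the product end of the path and N5-C1 measuring 1.49 Å.

That leaves the place of the saddle point on the path. The two new bonds stand at N9-C8 with a bond order of 0.31 at the transition state and N5-C1 with a bond order of 0.36. Among the bonds already present, the computed structure has C8-C1 with a bond order of 1.55, N9-N7 with a bond order of 1.38 and N7-N5 with a bond order of 2.09. N9-C8 has made 31% of its change in bond order, and N5-C1 has made 37% of its change in bond order. On average the two forming bonds stand at 34% of their change in bond order. The blind forecast that the transition state would be central does not hold: this is an early transition state.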